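What does this step look like atom by atom, and which groups sit at the atoms that react?

Start with the groups at the reacting atoms in the drawing: `C[C:1](F)=[C:8]=O.FC(F)[CH:9]=[O:6]>>C[C@:1]1(F)[C:8](=O)[O:6][C@H:9]1C(F)F`. As drawn, from left to right, this step is a [2+2] cycloaddition of a ketene with a carbonyl compound to a beta-lactone.

On the left stands the ketene `C[C:1](F)=[C:8]=O`. Its C1 carries a methyl group and a fluorine and is double-bonded to C8, the central ketene carbon, which is double-bonded in turn to its own oxygen. Beside it stands the aldehyde `[O:6]=[CH:9]C(F)F`, in which C9 carries one hydrogen and a difluoromethyl group and is double-bonded to O6. On the right stands a single molecule, the beta-lactone `C[C@:1]1(F)[C:8](=O)[O:6][C@H:9]1C(F)F`, with a four-membered ring. New on the product side are C1-C9 and C8-O6, the two bonds that join the partners. C1-C8 drops to a single bond, and C9-O6 drops to a single bond. C8 is now the lactone carbonyl carbon, with O6 as its ring oxygen. The drawing gives C1 and C9 each a defined configuration in the product: C1 bears the methyl group and the fluorine, and C9 bears the hydrogen and the difluoromethyl group.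

The comparison is of electronic energies in the gas phase; a reaction energy is the difference between the separate, relaxed molecules of the two sides; both levels are run on one set of geometries, from B3LYP-D3(BJ)/def2-SVP. From B3LYP/def2-SVP to B3LYP-D3(BJ)/def2-SVP this step's reaction energy goes from -45.0 kcal/mol to -49.7 kcal/mol; that is a shift of -4.7 kcal/mol. Within the class, over 383 counted steps, the median shift is -5.6 kcal/mol and eight of ten fall between -7.2 kcal/mol and -4.3 kcal/mol; this step, one of those counted, lies inside that span. With a further step of this class in hand, the reaction energy at B3LYP-D3(BJ)/def2-SVP is estimated as the one at B3LYP/def2-SVP less 5.6 kcal/mol, usually to within 1.6 kcal/mol (how far that span reaches from its median); the margin is on the shift between the two levels alone, not on how accurate either level is. For this step the rule yields -45.0 kcal/mol less 5.6 kcal/mol, that is -50.6 kcal/mol; at B3LYP-D3(BJ)/def2-SVP the calculation gives -49.7 kcal/mol; the two values lie 0.9 kcal/mol apart, inside the margin.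

How often such an estimate holds was counted on some computed cases of the class; for further cases it may hold less often.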